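How far along its path does the saddle point of this step lie, and does the step go with others of its kind?

Let us begin at the reactant end of the path, where every bond is still as the left side of the reaction draws it. The reaction as drawn is `CC(C)[C:9](=[O:8])[N:5](C)[SiH3:6]>>CC(C)/[C:9]([O:8][SiH3:6])=[N:5]\C`. The step drawn here, read from left to right, is a 1,3-shift of a silyl group from nitrogen to oxygen.

Take the reactant atom by atom, and write down the neighbours of each reacting atom. C9 is a carbonyl carbon, which makes the molecule an amide. It carries O8 by a double bond, N5 by a single bond, and an isopropyl group through that group's central carbon. O8 has C9 as its sole neighbour. N5 has three neighbours: C9, a methyl group and Si6. Si6 is the silicon of the silyl group, and it is bonded to N5 and to three hydrogen atoms. No atom on either side of the arrow bears a formal charge.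

Now read the product in the same way. O8 stands between C9 and Si6. N5 has two neighbours left, C9 and its methyl group. C9 keeps the same three neighbours that it had on the left, with the isopropyl group still in place, and Si6 keeps its three hydrogen atoms. The methyl group has stayed on N5 throughout. N5 and O8 are both joined to C9, so the silyl group moves between two atoms that share one neighbour, and the carbon skeleton stays as it was.

That comparison of the two sides gives the list of changes, and it is worth saying slowly. Si6-O8 forms. Si6-N5 breaks. N5-C9 rises to a double bond. C9-O8 drops to a single bond. The silicon therefore changes partners from nitrogen to oxygen, while the carbon between those two atoms exchanges its double bond to oxygen for one to nitrogen, all in the same step.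

How far a bond has come means the share that it has made of its change in Wiberg bond order between the path's two ends; energies are electronic, at B3LYP-D3(BJ)/def2-SVP, in the gas phase, counted from the minimum at the reactant end of the path. 13.2 kcal/mol is the barrier, +5.4 kcal/mol the reaction energy. At the saddle point Si6-O8 measures 1.92 Å (bond order 0.46) and Si6-N5 measures 2.02 Å (bond order 0.47). 53%: so far, on the mean, the two forming and breaking bonds have come at the saddle point; over 162 steps of the class, computed alike, the median is 52%, and the middle eight tenths run from 48% to 54%: this step lies at the upper edge of that span, within a point of its end. Halved at the median of their reaction energies, +4.6 kcal/mol, these steps show a median of 50% at the saddle points of the less uphill half and of 53% in the other half: 3 points apart, the less uphill half the less far along, but step by step the tie is weak (a correlation of +0.47 between reaction energy and progress; under +0.50): in this class the two halves do not part clearly; this step is of the more uphill half. Beside two other classes computed alike, from the most downhill on, each with its median reaction energy and the median of how far the bonds have come at its saddle points: a 1,3-dipolar cycloaddition of a nitrile oxide to an alkyne, 158 steps: -76.0 kcal/mol, 18%; a 1,3-dipolar cycloaddition of a diazo compound to a thiocarbonyl group, 64 steps: -21.1 kcal/mol, 32%; this step's class, 162 steps: +4.6 kcal/mol, 52%. A next step of this step's class has 4 points to allow for around the class's median: eight of ten or more of its steps keep within that.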